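How do I read this step from its structures, and what barrier belongs to it?

The ring of atoms in which the bonds change lies in this reaction: `C#[C:1][CH:2](C)[NH:6][C:5](C)=O>>[H]/[N:6]=[CH:2]/C.C#[C:1][C:5](C)=O`. A carbon-carbon bond forms, a carbon-carbon bond breaks, a carbon-nitrogen bond breaks and a carbon-nitrogen single bond becomes a double bond: this step and the other members of its class, steps that start from one molecule, taken from two public data sets and computed anew, share this pattern of bonds. For the class it counts which bonds change and which of them share an atom, nothing else in the molecule; no member has more than 10 non-hydrogen atoms.

Take the starting molecule, `C#[C:1][CH:2](C)[NH:6][C:5](C)=O`, an amide. C5 is its carbonyl carbon, bonded to the oxygen, to a methyl group and to N6. N6 bears one hydrogen and links C5 to C2. C2 bears one hydrogen and a methyl group, and its remaining bond goes to C1. C1 is the inner carbon of a terminal alkyne, triply bonded to the end carbon. At the saddle point the reacting atoms C1, C2, N6 and C5 form a ring of four atoms. C2-C1 breaks and N6-C5 breaks, which splits the molecule in two. C2-N6 rises to a double bond, and that gives the imine `[H]/[N:6]=[CH:2]/C`, in which C2 bears its hydrogen and methyl group and N6 its hydrogen. C5-C1 forms, and that gives the ketone `C#[C:1][C:5](C)=O`, in which the carbonyl carbon C5 bears its methyl group and the alkyne carbon C1.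

In this class one molecule passes through the saddle point; level, geometries and harmonic frequencies: B3LYP-D3(BJ)/def2-SVP, gas phase; both barriers count from the minimum at the reactant end of the path. At absolute zero the vibrations still hold energy, the zero-point energy; its change up to the saddle point corrects the electronic barrier. With zero-point energy the barrier of this step reads 81.9 kcal/mol, in electronic energy 85.0 kcal/mol: they differ by the correction, -3.1 kcal/mol. Counted over 151 of the class's steps, the correction has a median of -3.2 kcal/mol; the middle four fifths reach from -4.2 kcal/mol to -2.4 kcal/mol; the step told here lies inside that range. With only the electronic barrier of a further step in hand: take off 3.2 kcal/mol, keep 1.0 kcal/mol as margin; at least four of five counted steps lay inside. 85.0 kcal/mol less 3.2 kcal/mol leaves 81.8 kcal/mol; computed: 81.9 kcal/mol; the gap, 0.1 kcal/mol, lies inside the margin.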